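What can be read off the drawings before any energy is asked for? The nitrone `C=CC[N+:5](=[CH2:7])[O-:6]` carries an allyl group on N5, an unsubstituted methylene end at C7 and a formally negative O6 next to the formally positive N5. The alkene `[CH2:3]=[C:1](C)C` has two methyl groups on C1 and only hydrogens on C3. In the product `C=CC[N:5]1[CH2:7][CH2:3][C:1](C)(C)[O:6]1` C7-C3 forms and O6-C1 forms, so a five-membered ring closes with the oxygen on the carbon that bears the methyl groups.

How high should the climb be? The forecaster reasoned that the two partners lack a strong electronic match, and it reasoned that the barrier would therefore be neither trivial nor forbidding. It thought that the methyl groups on C1 would steady positive character there, but it thought that they would also hamper the approach of the oxygen end. The forecaster expected a large release of energy, since two pi bonds would be traded for two sigma bonds in an unstressed ring.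

Before a number can mean anything its convention has to be fixed: unless something else is named, an energy here is an electronic energy at ωB97M-V/def2-TZVP on geometries from B3LYP-D3(BJ)/def2-SVP in the gas phase, and a barrier is counted from the separated molecules. With that settled, the saddle point stands at a barrier in electronic energy above the separated molecules at ωB97M-V/def2-TZVP//B3LYP-D3(BJ)/def2-SVP in the gas phase that comes to 12.1 kcal/mol. On the height of the climb, the blind forecast of 17.0 kcal/mol for the barrier in electronic energy above the separated molecules at ωB97M-V/def2-TZVP//B3LYP-D3(BJ)/def2-SVP in the gas phase was 4.9 kcal/mol too high. The blind forecast of -35.0 kcal/mol for the reaction energy in electronic energy between the separate, relaxed molecules of the two sides at ωB97M-V/def2-TZVP//B3LYP-D3(BJ)/def2-SVP in the gas phase was 1.8 kcal/mol too high, which counts as a hit.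

What does the same saddle point become when the kind of energy is changed? Start with the vibrations at rest: going from electronic energy to electronic energy with zero-point energy at B3LYP-D3(BJ)/def2-SVP in the gas phase raises the barrier, counted from the separated molecules, by 1.4 kcal/mol. Then the thermal terms, where going from electronic energy to enthalpy at B3LYP-D3(BJ)/def2-SVP in the gas phase moves the barrier, counted from the separated molecules, by 0.8 kcal/mol, which counts as about the same. The next question is the free energy, and here going from electronic energy to free energy (harmonic, 1 atm) at B3LYP-D3(BJ)/def2-SVP in the gas phase raises the barrier, counted from the separated molecules, by 13.9 kcal/mol. A sceptic asks how the softest vibrations were handled; with the other treatment, going from electronic energy to free energy (low modes after Grimme, 1 atm) at B3LYP-D3(BJ)/def2-SVP in the gas phase raises the barrier, counted from the separated molecules, by 14.3 kcal/mol. One convention is still open. The standard state of a free energy for dissolved species sets every species at a fixed molar concentration in place of a fixed gas pressure. With that state chosen, the calculation arrives at a barrier in free energy (low modes after Grimme, 1 M) above the separated molecules at ωB97M-V/def2-TZVP//B3LYP-D3(BJ)/def2-SVP in the gas phase that comes to 24.4 kcal/mol.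

From where is all this counted? The two partners can meet in a complex ahead of the saddle point, and that complex is a second possible zero. Taken from it, the same saddle point has a barrier in electronic energy above the complex of the two partners at ωB97M-V/def2-TZVP//B3LYP-D3(BJ)/def2-SVP in the gas phase that comes to 17.8 kcal/mol. How far apart do the two zeros lie at the level of the geometries? There, counted from the complex of the two partners the barrier in electronic energy at B3LYP-D3(BJ)/def2-SVP in the gas phase is 8.0 kcal/mol higher than counted from the separated molecules. Keep basis-set superposition in mind: with a double-zeta basis, partners that sit close use each other's basis functions, so the complex and the saddle point both come out a few kcal/mol too low relative to the separated molecules.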